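`C[SiH:4](C)[C:2](c1cccnc1)=[O:3]`

As drawn, the carbonyl carbon C2 carries the double bond to O3, a pyridine ring and Si4. The ring is joined through the carbon one atom removed from the ring nitrogen. Si4 bears two methyl groups and one hydrogen, and O3 has no other neighbour. The step as drawn is `C[SiH:4](C)[C:2](c1cccnc1)=[O:3]>>C[SiH:4](C)[O:3][C:2]c1cccnc1`. As drawn, from left to right, this step is a 1,2-shift of silicon from carbon to oxygen in an acylsilane. Si4-O3 forms and Si4-C2 breaks, and C2-O3 drops to a single bond. In the drawing C2 is left with two neighbours, O3 and the ring.

From these structures one would expect a strong pull of silicon toward oxygen. To the forecaster, that pull would be a real driving force, but the carbene on the right should cost more than a carbonyl group. The forecaster reasoned that the step should therefore be uphill. The forecaster concluded that the transition state should be late and should have silicon already close to O3. The forecaster thought that the pyridine ring and the new siloxy oxygen should stabilise the carbene and lower the barrier. The forecaster argued that the weaker Si4-C2 should change before Si4-O3 because it would be long and easily deformed. The forecaster pictured one concerted passage over a single saddle with no intermediate plateau.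

For the path that follows, barriers are counted from the minimum at the reactant end of the path; unless something else is named they are given in electronic energy, in the gas phase, at B3LYP-D3(BJ)/def2-SVP. The bond orders are of Wiberg's kind, in the IAO basis. The atoms to follow are Si4, O3 and C2. 24% into the stretch of the path in which the bonds change, the electronic energy at B3LYP-D3(BJ)/def2-SVP in the gas phase stands at 35.6 kcal/mol above the minimum at the reactant end of the path; Si4-O3 is 1.94 Å long (bond order 0.32), Si4-C2 is 1.99 Å long (0.61).

Where does the transition state lie? The transition state lies at 35% of the stretch of the path in which the bonds change. The blind forecast that the transition state would be late does not hold: judged by how far the bond changes have come at the transition state, 52% on average (under 40% early, over 60% late), the transition state is central; the per cent of the stretch says where it lies on the way, which is another measure.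

How high does the transition state stand? The calculation gives a 29.2 kcal/mol barrier in electronic energy above the minimum at the reactant end of the path at ωB97M-V/def2-TZVP//B3LYP-D3(BJ)/def2-SVP in the gas phase. The path's own energies give a 36.3 kcal/mol barrier in electronic energy above the minimum at the reactant end of the path at B3LYP-D3(BJ)/def2-SVP in the gas phase. The blind forecast of 27.0 kcal/mol for the barrier in electronic energy above the minimum at the reactant end of the path at B3LYP-D3(BJ)/def2-SVP in the gas phase came out 9.3 kcal/mol too low.

And do Si4-O3 and Si4-C2 change together or one after the other? Si4-O3 is half changed at 29% of the stretch of the path in which the bonds change, and Si4-C2 is half changed at 39% of that stretch. The blind forecast that Si4-C2 would change before Si4-O3 along the path is one that the numbers lean against: they put Si4-O3 ahead, though not by enough on every measure for a firm call. As for the shape of the path, the forecast that the path would run in one stage holds: along the path the bonds change in one stage.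

The bonds to read once more are Si4-O3 and Si4-C2. 97% into the stretch of the path in which the bonds change, the electronic energy at B3LYP-D3(BJ)/def2-SVP in the gas phase stands at 31.4 kcal/mol above the minimum at the reactant end of the path; Si4-O3 is 1.76 Å long (bond order 0.63), Si4-C2 is 2.46 Å long (0.10). Between the two ends of the path, the calculation finds a reaction energy of 30.1 kcal/mol in electronic energy between the minima at the two ends of the path at B3LYP-D3(BJ)/def2-SVP in the gas phase.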